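The forecaster thought of this as a one-shot fragmentation in which a hydrogen moves from carbon to a carbonyl oxygen while ethylene leaves. For my own orientation, the structures come before its reasoning. The reactant is `CCC(C)NC(=O)O`, with labels `C[CH:5](N[C:6](O)=[O:9])[CH2:7][CH3:3]`. The products are `C[CH:5]1N[C:6]1(O)[OH:9]` and `[CH2:3]=[CH2:7]`. Reading the drawn structures: C3-H3 breaks, O9-H3 forms, C5-C7 breaks, C5-C6 forms. The new bond closes a three-membered ring of C5, C6 and the nitrogen. C7 and C3 leave as ethylene, and C6 ends up carrying two hydroxyl groups.

Now the forecast. The forecaster reasoned that nothing in the structure helps the step along. It thought that the hydrogen comes from an unactivated methyl group and that ethylene is a poor leaving fragment. It reasoned that the small ring with its doubly hydroxylated carbon should lie high above the reactant. The forecaster judged the accepting oxygen and the nitrogen lone pair to be minor helps against a large intrinsic cost. The forecaster concluded that the barrier should be very high, since a carbon-hydrogen cleavage and a carbon-carbon cleavage would be paid for in the same step as the ring closure. On the look of the saddle point, the forecaster argued that it would have to look like the small ring already, and it expected a late transition state on those grounds. It expected C3-H3 to be stretched beyond its normal length and C5-C7 to be mostly broken.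

Next, what the calculation gives. On the shape of the path, the path has a single stage. The reacting atoms form a ring of six atoms at the saddle point. As starting values the calculation gives C5-C7 measuring 1.54 Å at the reactant end of the path and C3-H3 measuring 1.10 Å. At the saddle point it gives 1.78 Å for C5-C6 and 1.25 Å for O9-H3 and 2.37 Å for C5-C7 and 1.34 Å for C3-H3 at the transition state. The vibration there has a single imaginary frequency of 1393i cm-1. Looking at what moves in it, of the stretching of the four forming and breaking bonds in the imaginary mode, O9-H3 makes up 50%, and of the stretching of the four forming and breaking bonds in the imaginary mode, C3-H3 makes up 48%.

A note on definitions for the next numbers: bond orders are Wiberg bond orders in the IAO basis and charges are IAO charges, at B3LYP-D3(BJ)/def2-SVP. For the breaking carbon-carbon bond, C5-C7 has made 68% of its change in bond order at the transition state. For the ring-closing bond, C5-C6 has made 57% of its change in bond order. For the hydrogen transfer, C3-H3 and O9-H3 are about equally far along at the transition state. Averaged over the set, the four forming and breaking bonds have made 57% of their change in bond order on average at the transition state, and the calculation also gives a synchronicity of 0.93 at the transition state.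

Now the energies, with the convention stated once: barriers are counted from the minimum at the reactant end of the path; unless something else is named they are given in electronic energy, in the gas phase, at M06-2X/def2-TZVP//B3LYP-D3(BJ)/def2-SVP. For the climb the calculation gives a barrier of 109.6 kcal/mol in electronic energy above the minimum at the reactant end of the path at M06-2X/def2-TZVP//B3LYP-D3(BJ)/def2-SVP in the gas phase. For the whole step it gives a reaction energy of 63.6 kcal/mol in electronic energy between the minima at the two ends of the path at M06-2X/def2-TZVP//B3LYP-D3(BJ)/def2-SVP in the gas phase.

Verdicts, item by item. On the barrier: the blind forecast of 78.0 kcal/mol for the barrier in electronic energy above the minimum at the reactant end of the path at M06-2X/def2-TZVP//B3LYP-D3(BJ)/def2-SVP in the gas phase came out 31.6 kcal/mol too low. On the position of the saddle point: the blind forecast that the transition state would be late does not hold: this is a central transition state. On the carbon-carbon distance: the blind forecast of 2.20 Å for C5-C7 at the transition state came out 0.17 Å too short. On the carbon-hydrogen distance: the forecast of 1.40 Å for C3-H3 came out 0.06 Å too long, which counts as a hit.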